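On seeing the structures, the forecaster thought of a group transfer around a closed loop of reacting atoms. The drawn reaction is `C=[C:9](C)[CH3:5].C/[N:1]=[CH:4]/[NH2:6]>>[H]/[N:6]=[CH:4]/[N:1](C)[C:9](=C)C.[CH4:5]`, and partner A is `C/[N:1]=[CH:4]/[NH2:6]`, which bears N1, C4, N6 and H6, and partner B is `C=[C:9](C)[CH3:5]`, which bears C5 and C9. Reading the structures, N6-H6 breaks and H6-C5 forms, so the hydrogen passes from nitrogen to a methyl carbon. C5-C9 breaks and N1-C9 forms, so methane leaves and nitrogen takes its place on the alkene carbon. The reacting atoms form a ring of six atoms at the transition state.

How high should the barrier be? The forecaster reasoned that cutting a carbon-carbon single bond within such a loop would be very costly. It reasoned that the methyl carbon would have to become an almost free fragment while the hydrogen picks it up. The forecaster judged that the hydrogen would travel from nitrogen to carbon with no polarisation to help it. The conjugated frame of the nitrogen partner was expected to help only somewhat, by letting the double bond shift and by offering a lone pair to the alkene carbon. A very high barrier was therefore expected.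

Where should the transition state lie? The forecaster argued that the bonds made would roughly compensate the bonds lost, so that the saddle point should sit midway along the path. The forecaster pictured the hydrogen already well on its way to the methyl carbon, and it expected the new nitrogen-carbon bond to be still long.

Now the calculation, beginning with the geometry. The hydrogen comes up for inspection at once: the optimised saddle point has H6-C5 at 1.92 Å at the transition state, against H6-C5 at 1.10 Å at the product end of the path. The blind forecast of 1.50 Å for H6-C5 at the transition state is 0.42 Å shorter than the calculated value. The bond that the hydrogen leaves is found with N6-H6 at 1.04 Å, set beside N6-H6 at 1.02 Å at the reactant end of the path.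

What of the nitrogen-carbon contact? In the same structure one finds N1-C9 at 1.51 Å at the transition state, and the path ends with N1-C9 at 1.41 Å at the product end of the path. On this length, the blind forecast of 2.00 Å for N1-C9 at the transition state is 0.49 Å longer than the calculated value. The departing methyl group stands with C5-C9 at 2.03 Å, where the path began with C5-C9 at 1.51 Å at the reactant end of the path.

How far has each bond come? A convention is needed here: by bond order is meant the Wiberg bond order in the IAO basis, by charge the IAO charge, at B3LYP-D3(BJ)/def2-SVP. On that scale N1-C9 has covered 83% of the way to its product bond order at the transition state, and C5-C9 has covered 49% of the way to its product bond order. For the hydrogen, N6-H6 has covered 12% of the way to its product bond order, and H6-C5 has covered 8% of the way to its product bond order. Over the whole set, on average the four forming and breaking bonds stand at 38% of their change in bond order. As to the place of the saddle point on the path, the blind forecast that the transition state would be central does not hold: the transition state is early.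

Which motion carries the system over the top? The saddle point has a single imaginary frequency of 458i cm-1. Within it, of the stretching of the four forming and breaking bonds in the imaginary mode, C5-C9 makes up 58%, and of the stretching of the four forming and breaking bonds in the imaginary mode, H6-C5 makes up 38%.

Where does the charge go? Across the two molecules, partner A has given up 0.59 e of charge at the transition state. The methyl carbon carries a charge of -0.39 e on C5 at the reactant end of the path and a charge of -0.63 e on C5 at the transition state. The attacking nitrogen carries a charge of -0.35 e on N1 at the reactant end of the path and a charge of -0.06 e on N1 at the transition state.

What does it cost? For everything that comes now, energies are given in electronic energy at ωB97M-V/def2-TZVP//B3LYP-D3(BJ)/def2-SVP in the gas phase, unless something else is named, and a barrier is counted from the complex of the two partners. Splitting the energy between the two molecules, the electronic distortion energy of partner A at B3LYP-D3(BJ)/def2-SVP in the gas phase, 4.7 kcal/mol, is smaller than that of partner B, 103.2 kcal/mol. Against this stands an electronic interaction energy of -35.2 kcal/mol between the two distorted partners at the transition state at B3LYP-D3(BJ)/def2-SVP in the gas phase. The two ends of the path are separated by a 2.5 kcal/mol reaction energy in electronic energy between the minima at the two ends of the path at ωB97M-V/def2-TZVP//B3LYP-D3(BJ)/def2-SVP in the gas phase. The climb itself comes out as a barrier of 81.7 kcal/mol in electronic energy above the complex of the two partners at ωB97M-V/def2-TZVP//B3LYP-D3(BJ)/def2-SVP in the gas phase. The blind forecast of 72.0 kcal/mol for the barrier in electronic energy above the complex of the two partners at ωB97M-V/def2-TZVP//B3LYP-D3(BJ)/def2-SVP in the gas phase lies 9.7 kcal/mol under the calculated value.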